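Look at what sits on the reacting atoms in `COCC[C:9]#[CH:5].C1CO[BH:8]O1>>COCC/[CH:9]=[CH:5]/[B:8]1OCCO1`. The step drawn here, read from left to right, is a hydroboration of an alkyne by a free monomeric borane, boron and hydrogen adding to one side over four centres. What do you find at the two ends of the alkyne? C5 is the terminal carbon and bears one hydrogen. C9 bears a chain: reading outward from C9, you meet two methylene groups, then an oxygen with its methyl group. And the borane? It is a five-membered ring of boron, two oxygens and two methylene carbons. B8 bears the two ring oxygens and H8, and you can see that H8 is the atom that has to travel to carbon. Which bonds change? B8-H8 breaks, C5-B8 forms and C9-H8 forms, in the same step. C5-C9, drawn triple in the alkyne, is drawn double in the product. What is new in the product? C5 now bears B8 next to its own hydrogen, C9 bears the former H8 next to the chain, and the chain and B8 stand on opposite sides of the double bond as drawn. Both barriers are electronic energies in the gas phase, counted from the separated molecules, on geometries from B3LYP-D3(BJ)/def2-SVP. At M06-2X/def2-TZVP this step's barrier is 34.0 kcal/mol, at ωB97M-V/def2-TZVP 32.9 kcal/mol: a move by -1.1 kcal/mol. Eight of ten of the 67 steps of its class computed alike show a move between -1.3 kcal/mol and -0.2 kcal/mol, with a median of -0.5 kcal/mol: this step lies inside that span. In the median the class hardly moves, by -0.5 kcal/mol: what matters is the allowance; take the barrier at M06-2X/def2-TZVP of a next step computed alike and add the median of its class; the barrier at ωB97M-V/def2-TZVP should lie within 0.8 kcal/mol of that: eight of ten or more of the counted steps lay inside. This step's own barriers, 34.0 kcal/mol at M06-2X/def2-TZVP and 32.9 kcal/mol at ωB97M-V/def2-TZVP, differ by 1.1 kcal/mol; once the median is added the distance is 0.6 kcal/mol (the sum: 33.5 kcal/mol): within the allowance. This step belongs to the 67 steps counted.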